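`C[CH2:4][C:9](=O)/[C:6](N)=[CH:5]\O`

Question: what does replacing the hydrogen on C5 by a methyl group do to the barrier of this ethyl shift, and what do the two saddle points look like?

Read the structures as drawn. The hydrogen member is `C[CH2:4][C:9](=O)/[C:6](N)=[CH:5]\O`, the methyl member `C/[C:5](O)=[C:6](\N)[C:9](=O)[CH2:4]C`. In both, C9 is a carbonyl carbon bonded to the methylene carbon C4 of an ethyl group and to C6. C6 bears the amino group and is doubly bonded to C5, which bears the hydroxyl group. Between reactant and product C4-C9 breaks and C4-C5 forms, as `C[CH2:4][C:9](=O)/[C:6](N)=[CH:5]\O>>C[CH2:4][CH:5](O)[C:6](N)=[C:9]=O` displays for the hydrogen member. The reacting atoms C4, C5, C6 and C9 make a ring of four at the saddle point. The varied group sits directly on C5, an atom that receives a new bond. In the product of the methyl member, `C[CH2:4][C:5](C)(O)[C:6](N)=[C:9]=O`, C5 has four non-hydrogen neighbours; in `CCC(O)C(N)=C=O` it keeps one hydrogen.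

What would one expect from the structures alone? The forecaster reasoned that a methyl group on C5 should help slightly as a mild donor to a carbon giving up its share of the double bond. It reasoned that the same methyl group should also stabilise the reactant double bond, so that the help would partly cancel. The forecaster thought that the incoming C4 would find little room beside methyl and hydroxyl on a carbon that would become quaternary. The forecaster concluded that this penalty should outweigh the donor benefit, and it expected a moderate margin.

Now the energies, for which the level is B3LYP-D3/TZVP in the gas phase and the energies are given in electronic energy, unless something else is named; a barrier is counted from the reactant as the data set optimised it on its own. The energies are the RGD1 data set's own, at B3LYP-D3/TZVP; the set assigned each saddle point to its reaction with a trained classifier and reports no path followed from any of them at a DFT level; bond orders and charges are ours, at B3LYP-D3(BJ)/def2-SVP on the data set's geometries. For the effect of the change the calculation gives a plain answer: the barrier in electronic energy at B3LYP-D3/TZVP in the gas phase (above the reactant as the data set optimised it on its own) of the methyl member lies 11.4 kcal/mol above that of the hydrogen member. On which member has the advantage: the blind forecast that the hydrogen member would have the lower barrier holds: the barrier in electronic energy at B3LYP-D3/TZVP in the gas phase (above the reactant as the data set optimised it on its own) for the methyl member, 78.9 kcal/mol, is higher than that for the hydrogen member, 67.5 kcal/mol. On the size of the difference: the blind forecast of 3.0 kcal/mol for the gap by which the hydrogen member would lie below the other, both barriers taken in electronic energy at B3LYP-D3/TZVP in the gas phase (above the reactant as the data set optimised it on its own), came out 8.4 kcal/mol too small.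

Next the two saddle points. The methyl group stands on C5. The bond to ask about there is C4-C5, and the calculation gives that C4-C5 at the transition state of the hydrogen member, 2.16 Å, is shorter than that bond at the transition state of the methyl member, 2.20 Å. For the bond at the other side of C4, C4-C9 at the transition state of the hydrogen member, 2.07 Å, is longer than that bond at the transition state of the methyl member, 2.03 Å. To judge how much each bond has changed, note that bond orders are Wiberg bond orders in the IAO basis, at B3LYP-D3(BJ)/def2-SVP on the data set's geometries. By that measure the two members are about the same in the share of its change in bond order that C4-C5 has made and the share of its change in bond order that C4-C9 has made, all at the transition state, and the transition state is central in both members. The product side remains, where the calculation finds that the reaction energy in electronic energy at B3LYP-D3/TZVP in the gas phase (between the molecules of the two sides, each as the data set optimised it on its own) for the hydrogen member, 11.6 kcal/mol, is lower than that for the methyl member, 24.9 kcal/mol.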